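`[CH:5]#[N+:4][S-:8].C/[CH:1]=[N:6]/C`

A methyl group and a hydrogen sit on C1, a second methyl group sits on N6, and C5 carries a single hydrogen beside N4: `[CH:5]#[N+:4][S-:8].C/[CH:1]=[N:6]/C>>C[C@@H:1]1[S:8][N:4]=[CH:5][N:6]1C`. The step drawn here, read from left to right, is a 1,3-dipolar cycloaddition of a nitrile sulfide to an imine. On the left, the nitrile sulfide `[CH:5]#[N+:4][S-:8]` is a chain of three heavy atoms, C5, N4 and S8, with a triple bond C5-N4, a formal plus charge on N4 and a formal minus charge on S8. The imine `C/[CH:1]=[N:6]/C` has a double bond N6-C1, with its two methyl groups drawn on opposite sides. On the right, `C[C@@H:1]1[S:8][N:4]=[CH:5][N:6]1C` is a five-membered ring with no formal charges. C5-N6 forms, and S8-C1 forms as well. C5-N4 drops to a double bond, and N6-C1 drops to a single bond. No pair of atoms comes apart outright. In the product C1 is a stereocentre, drawn as a single configuration. One set of geometries, optimised at B3LYP-D3(BJ)/def2-SVP, serves both levels; all energies are electronic energies in the gas phase; a reaction energy is the difference between the separate, relaxed molecules of the two sides. This step's reaction energy is -45.3 kcal/mol at M06-2X/def2-TZVP and -49.0 kcal/mol at ωB97M-V/def2-TZVP; that is a shift of -3.7 kcal/mol. Over 69 counted steps of this class, the median shift is -4.5 kcal/mol and eight of ten fall between -5.3 kcal/mol and -3.7 kcal/mol; among those counted, this step lies at the upper end of that span. For a further step in this class, the estimate of the reaction energy at ωB97M-V/def2-TZVP is the value at M06-2X/def2-TZVP less 4.5 kcal/mol; 0.8 kcal/mol is the margin, that span's farthest reach from its median; such a margin covers the move from one level to the other and says nothing of the error left at the second. On this step: -45.3 kcal/mol less 4.5 kcal/mol gives -49.8 kcal/mol; the value computed at ωB97M-V/def2-TZVP is -49.0 kcal/mol, 0.8 kcal/mol away, inside the margin.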